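Which bonds change in the step `COc1cccc(-[c:3]2[n:9][n:1][n:7](C)[n:8]2)c1>>COc1cccc([C:3]#[N+:8][N-:7]C)c1.[N:9]#[N:1]`, and what barrier does the calculation give for it? The reactant `COc1cccc(-[c:3]2[n:9][n:1][n:7](C)[n:8]2)c1` is a five-membered ring of one carbon and four nitrogens. Its carbon, C3, carries a phenyl ring with a methoxy group in the meta position, and its neighbours in the ring are N8 and N9. N7 carries a methyl group and stands between N1 and N8.

The step drawn here, read from left to right, is a loss of dinitrogen from a 2-substituted tetrazole to a nitrile imine.

Two ring bonds break, C3-N9 and N7-N1. The atoms N9 and N1, joined to each other in the ring, leave as `N#N`, with a triple bond drawn between them. The other product is the open chain `COc1cccc([C:3]#[N+:8][N-:7]C)c1`: C3 now bears the aryl group and a triple bond to N8, N8 bears a formal positive charge, and N7 bears the methyl group, a single bond to N8 and a formal negative charge.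

Gas phase, electronic energies, barriers from the reactant at its lowest located minimum; the geometries come from B3LYP-D3(BJ)/def2-SVP. This step's barrier reads 44.1 kcal/mol at B3LYP-D3(BJ)/def2-SVP and 40.4 kcal/mol at B3LYP-D3(BJ)/def2-TZVP, a move by -3.7 kcal/mol. Over 274 steps of the class, computed alike, that change has a median of -3.5 kcal/mol; its middle eight tenths run from -3.8 kcal/mol to -3.2 kcal/mol: this step lies inside that span. For a next step computed alike, put the B3LYP-D3(BJ)/def2-TZVP barrier at the B3LYP-D3(BJ)/def2-SVP barrier plus the class's median, allowance 0.3 kcal/mol: eight of ten or more of the steps counted came within the allowance. This step's own barriers, 44.1 kcal/mol at B3LYP-D3(BJ)/def2-SVP and 40.4 kcal/mol at B3LYP-D3(BJ)/def2-TZVP, differ by 3.7 kcal/mol; counting the median in, the sum is 40.6 kcal/mol, the distance 0.2 kcal/mol: within the allowance. This step is one of the 274 steps counted.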